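The part that moves in this set is the bond from a chlorinated benzene ring to its neighbouring aromatic ring. Each shows a turn about the bond that joins two aromatic rings, through the flat form. I want to read each drawing carefully before touching any energies. Structures and energies were computed with OrbMol v2, which is a neural network potential.

Start with `O=C(c1cc[c:3]([CH3:8])[c:7](-[c:5]2[c:1](Cl)ccc[cH:6]2)[cH:2]1)N1CC=CC1`, compound P, where the moving bond C7-C5 joins the chlorinated benzene ring to another benzene ring. That other ring carries a carbonyl group on the carbon bonded to C2, and the carbonyl leads to an amide nitrogen inside a pyrroline ring, with the ring double bond opposite that nitrogen. Next to the axis of compound P, C3 bears a methyl group, C2 bears a hydrogen, C1 bears a chlorine and C6 bears a hydrogen. In the flat form of compound P C3 lines up with C6, and C2 with C1. At the top the twist about C7-C5 of compound P comes to 0°; it is about 75° at the outset and about 80° at the finish.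

Now `O=C(Nc1n[cH:9][c:12](-[c:16]2[c:10](Cl)ccc[cH:13]2)[n:14]1[CH3:11])c1ncc[nH]1`, compound Q, where C12-C16 ties the chlorinated benzene ring to an imidazole ring. The carbon between the ring nitrogens of that imidazole carries an amide nitrogen, and the acyl side of the amide ends in another imidazole ring. Around C12-C16 of compound Q, C9 bears a hydrogen, N14 bears a methyl group, C13 bears a hydrogen and C10 bears a chlorine. Going through the plane brings N14 of compound Q past C13 and C9 past C10. At the top the twist of one ring against the other of compound Q comes to 7°; it is about 65° at the outset and about 55° at the finish.

Last comes `NC([c:18]1cc(-c2ccnc(N)n2)[nH:19][c:24]1-[c:20]1[c:17](Cl)ccc(OC(F)(F)F)[cH:22]1)=[O:23]`, compound R, with C24-C20 tying the chlorinated benzene ring to a pyrrole ring. The pyrrole also carries an aminopyrimidine ring on its other carbon bonded to N19, and the benzene ring carries a trifluoromethoxy group on the carbon bonded to C22. The acyl carbon on C18 belongs to a primary amide whose oxygen is O23. Around C24-C20 of compound R, N19 bears a hydrogen, C18 bears an acyl carbon, C22 bears a hydrogen and C17 bears a chlorine. In the flat form of compound R C18 lines up with C22, and N19 with C17. At the top the angle between the two ring planes of compound R comes to 2°; it is about 50° at the outset and about 55° at the finish.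

With the edges laid out, how do the barriers rank across the set? And which atoms meet at the top of each turn?

The measure is gas-phase electronic energy, from the starting form. The turn climbs to a saddle point 18.4 kcal/mol above the start for compound P. Each barrier comes from one starting conformer only. Where C3 of compound P passes C6, H8···H6 closes to 1.89 Å at the top. The end minus the start of compound P comes to 0.5 kcal/mol, and the two count as level.

Next in the notes comes a climb of 9.2 kcal/mol to the saddle point for compound Q. On the edge where N14 of compound Q faces C13, the closest contact at the top is H11···H13 at 1.94 Å. The end minus the start of compound Q comes to 0.9 kcal/mol, and the two count as level.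

The list ends with a saddle point 4.0 kcal/mol above the start for compound R. Where C18 of compound R passes C22, the nearest approach is O23···H22 at 2.01 Å. End minus start of compound R comes to 0.0 kcal/mol, and the two count as level.

The barriers rise in the order compound R, compound Q, compound P. I copy that ordering into my notes beside the drawings, with the edge pairs written next to each barrier. These molecules differ in more than the groups beside the axis. The partner ring is a benzene in compound P, an imidazole in compound Q and a pyrrole in compound R, and the remote substituents change along with it. The potential was fitted to ωB97M-V/def2-TZVPD. For my notes, every number above belongs to that treatment and to these drawn conformers. Each molecule has a single located saddle point here, and more may exist.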